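`Fc1cccc([C@@H:6]2[CH:2]=[CH:5][O:3]2)c1>>Fc1cccc(/[CH:6]=[CH:2]\[CH:5]=[O:3])c1`

`C[Si](C)(C)[C@H:6]1[CH:2]=[CH:5][O:3]1>>C[Si](C)(C)/[CH:6]=[CH:2]\[CH:5]=[O:3]`

The two reactions shown share their class: either one, taken from left to right as drawn, is a four-electron ring opening of a 2H-oxete.

Single change between the two structures: the group on C6, a 3-fluorophenyl ring in the 3-fluorophenyl member and a trimethylsilyl group in the trimethylsilyl member. The left-hand side of each reaction is one molecule with a four-membered ring. Its ring atoms run C6, C2, C5, O3, with O3 bonded back to C6; C2 and C5 share the ring's double bond, and C6 carries one hydrogen and the group. The right-hand side of each is one open chain, with C5 as an aldehyde carbon at one end and C6 at the other, carrying the group. The drawn changes are common to both members: O3-C6 breaks, O3-C5 rises to a double bond, C2-C6 rises to a double bond, and C5-C2 drops to a single bond. The changed group sits directly on C6 on both sides, an atom whose bonds change: attached through a ring carbon in the 3-fluorophenyl member, through silicon in the trimethylsilyl member. The fluorine of the 3-fluorophenyl member stands further off, meta on the ring to the carbon bonded to C6.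

A difference of 1.0 kcal/mol or less is too close to call; above that, the lower reaction energy is the more negative or less positive one; either member's reaction energy is a difference between the reactant and the product, each at its lowest located minimum: right-hand side less left-hand side; at neither level is a structure relaxed again: reactants and products stand as optimised at B3LYP-D3(BJ)/def2-SVP; neither the kind of energy nor the medium changes: each number is an electronic reaction energy in the gas phase.

The 3-fluorophenyl member's reaction energy at M06-2X/def2-TZVP amounts to -22.1 kcal/mol, the trimethylsilyl member's to -24.8 kcal/mol; the two differ by 2.7 kcal/mol, with the trimethylsilyl member the lower.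

Taken at ωB97M-V/def2-TZVP, the reaction energy is -22.2 kcal/mol in the 3-fluorophenyl member's case and -25.4 kcal/mol in the trimethylsilyl member's; the trimethylsilyl member's reaction energy is the lower of the two, by 3.2 kcal/mol.

The difference, the trimethylsilyl member's reaction energy less the 3-fluorophenyl member's, is what a formal exchange would cost or give: the trimethylsilyl member's reaction forwards together with the 3-fluorophenyl member's backwards.

The 3-fluorophenyl member's reaction energy shifts by -0.1 kcal/mol between M06-2X/def2-TZVP and ωB97M-V/def2-TZVP; the trimethylsilyl member's shifts by -0.6 kcal/mol; the difference was -2.7 kcal/mol and becomes -3.2 kcal/mol: a change of 0.5 kcal/mol.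

For this class the count runs over 368 pairs, which draw on 264 reactions: by size, reaction energies shift by 0.3 kcal/mol in the median and differences change by 0.4 kcal/mol; eight in ten differences change by no more than 0.8 kcal/mol; a lower member can be named at M06-2X/def2-TZVP in 296 pairs: at ωB97M-V/def2-TZVP the same member is lower in 280, the other in none, and the call is too close in 16; this pair was itself counted.

If the pair is a new one of this class, no correction is applied: the difference at M06-2X/def2-TZVP is taken over at ωB97M-V/def2-TZVP, and eight times out of ten that misses by 0.8 kcal/mol or less; the ranking is kept in 280 of 296 ranked pairs; single reaction energies are shifted no more than differences in this class: 0.3 kcal/mol against 0.4 kcal/mol in the median; agreement between the two settings is counted; the accuracy of either level is a separate matter.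

In this pair the difference changes by 0.5 kcal/mol, within the rule's 0.8 kcal/mol; the ranking is the same both times: the trimethylsilyl member lies lower at M06-2X/def2-TZVP and at ωB97M-V/def2-TZVP.

How often such an estimate holds was counted on some computed cases of the class; for further cases it may hold less often.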